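Which groups sit on the reacting atoms of `C[S@+:4]([CH2:9][CH:2]=[CH2:8])[CH-:1]c1cccc(F)c1>>C[S:4][C@@H:1](c1cccc(F)c1)[CH2:8][CH:2]=[CH2:9]`? C1 carries one hydrogen, a phenyl ring with a fluorine meta to the point of attachment, and the formal negative charge. It is bonded to S4, which carries the formal positive charge. The step drawn here, read from left to right, is a [2,3]-sigmatropic rearrangement of an allylic sulfonium or ammonium ylide.

What else does S4 hold? It holds a methyl group and the allyl chain, which is attached through C9. C9 is a methylene carbon joined to C2, a carbon with one hydrogen, and C2 is joined by the double bond to C8, the terminal methylene. With C1, that makes three carbons on S4, and the reactant is drawn with a defined configuration at sulfur.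

Which atoms take part? The methyl group and the phenyl ring hold no bond that changes. Every change lies among C1, S4, C9, C2 and C8.

Which bonds change? C8-C1 forms, joining the terminal methylene of the chain to the carbon next to sulfur. C9-S4 breaks, which detaches the other end of the chain from sulfur. C2-C9 rises to a double bond and C8-C2 drops to a single bond, in the same step.

What is new in the product? C1 now bears four different groups: its hydrogen, the fluorinated phenyl ring, S4 and C8, and it is drawn with a defined configuration. S4 holds the methyl group and C1 and has no formal charge. The chain on C1 ends in a new terminal double bond.

Counted from the reactant at its lowest located minimum: electronic energies, gas phase, geometries from B3LYP-D3(BJ)/def2-SVP throughout. At B3LYP/def2-SVP this step's barrier is 5.7 kcal/mol, at B3LYP-D3(BJ)/def2-SVP 4.0 kcal/mol: a move by -1.7 kcal/mol. Over 31 steps of the class, computed alike, that change has a median of -0.6 kcal/mol; its middle eight tenths run from -1.5 kcal/mol to +0.1 kcal/mol: this step lies under the lower end of that span. Add the class's median to a barrier at B3LYP/def2-SVP: in eight of ten or more of these steps the sum lay within 0.9 kcal/mol of the barrier at B3LYP-D3(BJ)/def2-SVP; on a next step of the class allow for as much. For this step the sum is 5.1 kcal/mol and the barrier at B3LYP-D3(BJ)/def2-SVP 4.0 kcal/mol: 1.1 kcal/mol apart, outside the allowance; taken as it is, the barrier at B3LYP/def2-SVP misses that at B3LYP-D3(BJ)/def2-SVP by 1.7 kcal/mol; this step is itself among the 31 steps counted.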